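The bonds to be made and broken stand in the labelled reaction `C=[C-:9]/[N+:7](=[N:6]/C)[CH3:2]>>C=[C:9](/[N:7]=[N:6]/C)[CH3:2]`. This step is classed by the bonds that change in it: a carbon-carbon bond forms and a carbon-nitrogen bond breaks; the other members are steps that start from one molecule, taken from a public data set and computed anew, that share this pattern. For the class it counts which bonds change and which of them share an atom, nothing else in the molecule; no member has more than 10 non-hydrogen atoms. C2-C9 has to form and C2-N7 has to break, and both bonds belong to the same atom, C2, the carbon of a methyl group. The reactant is one neutral open-chain molecule of six non-hydrogen atoms, four carbons and two nitrogens, and it carries two opposite formal charges on adjacent atoms. C9 bears the negative charge. It has two neighbours, N7 through a single bond and a methylene end through a double bond, and it carries no hydrogen. N7 bears the positive charge and has three neighbours: C9, the methyl carbon C2, and N6, to which it is joined by a double bond. N6 carries a second methyl group. C2 and C9 are both attached to N7, and the methyl group has to pass from N7 to its neighbour C9. In the product, C2-C9 is the new bond and the formal charges are gone: C9 bears the methyl group, the methylene end and N7, and N7 bears C9 and N6. Counted from the minimum at the reactant end of the path: electronic energies, gas phase, geometries from B3LYP-D3(BJ)/def2-SVP throughout. This step's barrier reads 38.4 kcal/mol at B3LYP-D3(BJ)/def2-SVP and 39.7 kcal/mol at ωB97M-V/def2-TZVP, a move by +1.3 kcal/mol. That move has a median of +0.3 kcal/mol in its class (155 steps computed alike) and runs from -5.1 kcal/mol to +6.3 kcal/mol in eight of ten: this step lies inside that span. The class's median move is small, +0.3 kcal/mol, so it is the allowance that counts; what carries over to a next step computed alike is the barrier at B3LYP-D3(BJ)/def2-SVP plus the class's median, with an allowance of 6.0 kcal/mol, as an estimate of the barrier at ωB97M-V/def2-TZVP: it held in eight of ten or more of these steps. Taken as it is, this step's barrier at B3LYP-D3(BJ)/def2-SVP misses the one at ωB97M-V/def2-TZVP by 1.3 kcal/mol; once the median is added the distance is 1.0 kcal/mol (the sum: 38.7 kcal/mol): within the allowance. This step is one of the 155 steps counted.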